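Read the groups off the drawing, `CO[C:6](=[CH2:7])[N-:1][N+:5]#[C:3]c1ccccc1>>CO[C:6]1=[N:1][N:5]=[C:3](c2ccccc2)[CH2:7]1`: a phenyl ring sits on C3, a methoxy group sits on C6, and C7 is a methylene end with two hydrogens. The step drawn here, read from left to right, is a 1,5-electrocyclisation of an N-vinyl nitrile imine. The left side is one open-chain molecule, and its only ring is the phenyl ring. Along that chain, C6 holds the methoxy group, a double bond to C7 and a single bond to N1. N1 bears a formal negative charge and N5 a formal positive charge, and N5 is tied to C3 by a triple bond. The right side is also one molecule, with the same atoms, and it is neutral as drawn, with both formal charges gone. Besides the phenyl ring it now has a five-membered ring made up of C3, N5, N1, C6 and C7. The new bond is C3-C7, which closes that ring and joins the phenyl-bearing carbon to the methylene carbon. No bond is gone outright. C6-C7 drops to a single bond and N1-C6 rises to a double bond. C3-N5, a triple bond on the left, is a double bond on the right. All energies are electronic energies in the gas phase; the geometries come from B3LYP-D3(BJ)/def2-SVP and stay the same at both levels; by reaction energy is meant the difference between the reactant and the product, each at its lowest located minimum. From B3LYP/def2-SVP to B3LYP-D3(BJ)/def2-SVP this step's reaction energy goes from -43.8 kcal/mol to -45.6 kcal/mol; the shift is -1.8 kcal/mol. Among the 133 steps counted for this class, the median shift is -1.5 kcal/mol and eight of ten fall between -2.1 kcal/mol and -0.7 kcal/mol; this step, one of those counted, lies inside that span. As to a further step of the class, take 1.5 kcal/mol off its reaction energy at B3LYP/def2-SVP to estimate the one at B3LYP-D3(BJ)/def2-SVP, allowing 0.8 kcal/mol, as far as that span reaches from the median; that margin is on the change of level alone. Worked on this step, -43.8 kcal/mol less 1.5 kcal/mol makes -45.3 kcal/mol; at B3LYP-D3(BJ)/def2-SVP the calculation gives -45.6 kcal/mol; 0.3 kcal/mol apart, inside the margin. This step's reaction energy is better taken from ωB97M-V/def2-TZVP, which on the same geometries gives -56.6 kcal/mol.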